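The forecaster's first thought was that neither end of this chain should be electronically activated. You can test that thought against the drawing, so here is the step: `CC[C:3](COC/[CH:6]=[CH:4]/[CH:8]=[CH2:9])=[CH2:7]>>CC[C@:3]12COC[C@@H:6]1[CH:4]=[CH:8][CH2:9][CH2:7]2`. As drawn, from left to right, this step is an intramolecular Diels-Alder reaction.

Read the labels with me. C3 carries an ethyl group and is doubly bonded to the methylene end C7. From C3 a tether runs through a methylene, an ether oxygen and a second methylene to C6. C6 opens the four-carbon chain C6, C4, C8, C9, which holds two double bonds. Which bonds must change? Two bonds form, C9-C7 and C6-C3. C7-C3, C4-C6 and C9-C8 each drop to a single bond, while C8-C4 rises to a double bond. And what comes out? The product has a five-membered ring holding the oxygen, fused to a six-membered ring of carbons. C3 becomes a quaternary centre, bonded to four carbons. In the transition state studied here, the ring fusion at C6-C3 is trans.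

Now stand where the forecaster stood, with the structures alone. What barrier would you name? The forecaster expected the barrier of a plain thermal reaction with no activation on either partner. It reasoned that the tether should help by holding the two reacting ends close to each other. It also thought that the new quaternary centre at C3 and the trans fusion should each add some cost. Its figure for the barrier came from weighing those items against each other, the forecaster argued.

And the two new bonds? The forecaster expected C6-C3 to be the longer of the pair at the transition state, with the disubstituted carbon C3 as its reason. It reasoned that C9-C7, joining two unsubstituted ends, would be the shorter. The forecaster judged that both distances should lie in the ordinary range for a pericyclic transition state, and it concluded that this transition state would be central.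

Let us turn to the calculation, and begin with the ground rules for energies: unless something else is named, an energy here is an electronic energy at ωB97M-V/def2-TZVP on geometries from B3LYP-D3(BJ)/def2-SVP in the gas phase and a barrier is counted from the minimum at the reactant end of the path. How high is the climb? The calculation arrives at a barrier of 23.2 kcal/mol at ωB97M-V/def2-TZVP//B3LYP-D3(BJ)/def2-SVP in the gas phase, in electronic energy, above the minimum at the reactant end of the path. The blind forecast of 28.0 kcal/mol for the barrier in electronic energy above the minimum at the reactant end of the path at ωB97M-V/def2-TZVP//B3LYP-D3(BJ)/def2-SVP in the gas phase proved 4.8 kcal/mol too high. Past the saddle point the path runs on to the product, and its two ends are separated by a reaction energy of -36.5 kcal/mol at ωB97M-V/def2-TZVP//B3LYP-D3(BJ)/def2-SVP in the gas phase, in electronic energy, between the minima at the two ends of the path. The path has a single stage.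

What about the geometry at the top of that climb? The optimised saddle point has a C9-C7 distance of 2.26 Å at the transition state. The forecast of 2.14 Å for C9-C7 proved 0.12 Å too short, which counts as a hit. For the second new bond, the structure shows a C6-C3 distance of 2.23 Å. The forecast of 2.32 Å for C6-C3 proved 0.09 Å too long, which counts as a hit. Set beside each other, C9-C7 at the transition state, 2.26 Å, and C6-C3, 2.23 Å, are about the same. For scale, the product structure has a C9-C7 distance of 1.55 Å at the product end of the path and a C6-C3 distance of 1.55 Å.

Distances are one measure, and electron counts are another. For what comes next, charges are IAO charges and bond orders are Wiberg bond orders in the IAO basis, at B3LYP-D3(BJ)/def2-SVP. The saddle point carries a C9-C7 bond order of 0.39 at the transition state and a C6-C3 bond order of 0.32. In the bonds of the old framework you find a C8-C4 bond order of 1.37 and a C9-C8 bond order of 1.51, and beside them stand a C4-C6 bond order of 1.48 and a C7-C3 bond order of 1.49.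

What of the charges on the alkene carbons? The calculation starts from C7 with a charge of -0.32 e at the reactant end of the path and C3 with a charge of 0.02 e. At the saddle point, those atoms show C7 with a charge of -0.29 e at the transition state and C3 with a charge of 0.02 e.

Back to the two new bonds, now as fractions of their whole journey. C9-C7 stands at 38% of its change in bond order, and C6-C3 stands at 34% of its change in bond order. On average the two forming bonds stand at 36% of their change in bond order. So what kind of transition state is this? The blind forecast that the transition state would be central does not hold: this is an early transition state.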